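Start with what is drawn at the reacting atoms of `C/[C:7](=[CH:4]/[C:5](c1cccc(Cl)c1)=[O:9])[O:6][SiH3:8]>>C[C:7](/[CH:4]=[C:5](/c1cccc(Cl)c1)[O:9][SiH3:8])=[O:6]`: a silyl group on O6, a methyl group on C7, one hydrogen on C4, and on C5 a phenyl ring with chlorine at a meta position. The step drawn here, read from left to right, is a 1,5-shift of a silyl group between the two oxygens of a silyl enol ether of a 1,3-dicarbonyl compound.

What do you have in the reactant? Read it along the chain O6, C7, C4, C5, O9. O6 has two single bonds, one to C7 and one to Si8. Si8 bears three hydrogens and no carbon. C7 has a double bond to C4, and a single bond joins C4 to C5. C5 is a ketone carbon: it has a double bond to O9, and O9 has no other bond. You can see that the two oxygens differ as drawn: O6 stands on the carbon with the methyl group, and O9 on the carbon with the aryl ring. The chlorine-bearing ring and the methyl group each stay on their carbon, and C4 keeps its hydrogen.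

Which bonds change? Start at silicon: O9-Si8 forms and O6-Si8 breaks. The product has the same atoms as the reactant, so you are looking at one molecule throughout. What is new at C7? C7-O6 rises to a double bond and C4-C7 drops to a single bond, and C7 is now a ketone carbon with its methyl group. What is new at C5? C5-C4 rises to a double bond and O9-C5 drops to a single bond, and C5 now bears the aryl ring and an oxygen with the silyl group on it.

Counted from the reactant at its lowest located minimum; in this class one molecule passes through the saddle point; all at B3LYP-D3(BJ)/def2-SVP, geometries and harmonic frequencies too, as an ideal gas at 298.15 K and 1 atm. The Gibbs free energy of activation is the electronic barrier plus the changes in zero-point energy and thermal enthalpy, plus the entropy term, which is minus the temperature times the change in entropy. A correction of +0.7 kcal/mol leads from 4.6 kcal/mol in electronic energy to 5.3 kcal/mol in free energy. By itself the entropy term is +1.4 kcal/mol: on one molecule's way to the saddle point, translation and nearly all rotation stay as they were. Over 106 counted reactions of the class: a median of +1.2 kcal/mol, +0.4 kcal/mol to +2.2 kcal/mol for four in five; here it lies inside that range. Adding 1.2 kcal/mol to the electronic barrier of each of these reactions gave the one in free energy to within 1.0 kcal/mol in at least four cases in five: the margin to keep. For this reaction the sum is 5.8 kcal/mol, the computed barrier 5.3 kcal/mol: a gap of 0.5 kcal/mol, inside the margin.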